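On seeing the structures, the forecaster pictured an allyl transfer through a cyclic arrangement of the reacting atoms. The drawn reaction is `CO[B:8](OC)[CH2:9]/[CH:1]=[CH:5]/Cl.C=C[CH:2]=[O:4]>>C=C[C@@H:2]([C@H:5](Cl)[CH:1]=[CH2:9])[O:4][B:8](OC)OC`. Read off the structures, two bonds form and one breaks. The aldehyde oxygen O4 becomes attached to boron, so B8-O4 forms. The chlorine-bearing carbon becomes attached to the carbonyl carbon, so C5-C2 forms. The methylene carbon leaves boron, so C9-B8 breaks. In the drawn product C1-C9 rises to a double bond, C5-C1 drops to a single bond, and O4-C2 drops to a single bond. To fix the names, partner A is `CO[B:8]([CH2:9]/[CH:1]=[CH:5]/Cl)OC`, which bears C1, C5, B8 and C9, and partner B is `C=C[CH:2]=[O:4]`, which bears C2 and O4.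

The forecaster reasoned that the two methoxy groups on boron share their oxygen lone pairs with the empty orbital on boron. It reasoned that the boron would therefore bind the incoming oxygen less strongly, and that this should keep the barrier up. The forecaster thought that the chlorine on C5 draws electron density from the carbon that has to attack C2, which should slow the step somewhat. The forecaster argued that the vinyl group conjugated with the aldehyde would leave the carbonyl carbon less ready to accept that attack. From these considerations the forecaster expected a barrier in the middle of the range for cyclic transfers of this kind. The forecaster assumed that the step gives off energy and that the new bond from boron to oxygen drives it. The transition state should on that reasoning come early. The forming carbon-carbon bond was expected to be still long there, and the carbon-boron bond was expected to be stretched only slightly from its resting length.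

In the optimised saddle point the reacting atoms form a ring of six atoms in a chair shape. The question of height needs a convention: barriers are counted from the complex of the two partners; unless something else is named they are given in electronic energy, in the gas phase, at ωB97M-V/def2-TZVP//B3LYP-D3(BJ)/def2-SVP. The climb comes out as a 14.1 kcal/mol barrier in electronic energy above the complex of the two partners at ωB97M-V/def2-TZVP//B3LYP-D3(BJ)/def2-SVP in the gas phase. On this height, the blind forecast of 14.0 kcal/mol for the barrier in electronic energy above the complex of the two partners at ωB97M-V/def2-TZVP//B3LYP-D3(BJ)/def2-SVP in the gas phase came out 0.1 kcal/mol too low, which counts as a hit. Beyond the saddle point the path ends with a reaction energy of -32.3 kcal/mol in electronic energy between the minima at the two ends of the path at ωB97M-V/def2-TZVP//B3LYP-D3(BJ)/def2-SVP in the gas phase.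

Next comes the geometry of the ring. The new carbon-carbon contact appears as C5-C2 measuring 2.20 Å at the transition state, to be set beside C5-C2 measuring 1.55 Å at the product end of the path. The blind forecast of 2.25 Å for C5-C2 at the transition state came out 0.05 Å too long, which counts as a hit. The bond that is given up starts as C9-B8 measuring 1.60 Å at the reactant end of the path, and the saddle point has C9-B8 measuring 1.82 Å at the transition state. For this length, the forecast of 1.72 Å for C9-B8 came out 0.10 Å too short, which counts as a hit. The third changing bond, from boron to oxygen, is found as B8-O4 measuring 1.51 Å, against B8-O4 measuring 1.37 Å at the product end of the path.

How far each bond has come is a matter of bond orders, and here by bond order is meant the Wiberg bond order in the IAO basis, by charge the IAO charge, at B3LYP-D3(BJ)/def2-SVP. The saddle point shows C5-C2 with a bond order of 0.35 at the transition state, B8-O4 with a bond order of 0.75 and C9-B8 with a bond order of 0.56. Expressed as progress, C5-C2 has made 36% of its change in bond order, and C9-B8 has made 40% of its change in bond order. For the boron-oxygen contact, B8-O4 has made 68% of its change in bond order. As to the sequence, along the path B8-O4 changes before C5-C2, and along the path C9-B8 and C5-C2 change together. Along the path the bonds change in one stage. On average the three forming and breaking bonds stand at 48% of their change in bond order at the transition state. Regarding the position of the saddle point on the path, the blind forecast that the transition state would be early does not hold: the transition state is central.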